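`CO[C:2](=O)[C@:3]1(C)[CH:8]=[CH:5][C:6](C(C)=O)=[CH:4]1`

The ring has five atoms: C3, C8, C5, C6 and C4. C3 carries four carbon neighbours: a methyl group, the carbon C2 of a methyl ester group, and the ring atoms C8 and C4. C8 bears a hydrogen and is double-bonded to C5. C4 bears a hydrogen and is double-bonded to C6, which also carries an acetyl group. The step is drawn as `CO[C:2](=O)[C@:3]1(C)[CH:8]=[CH:5][C:6](C(C)=O)=[CH:4]1>>CO[C:2](=O)[C@H:8]1[C:3](C)=[CH:4][C:6](C(C)=O)=[CH:5]1`.

Which bonds must change? The ester carbon C2 is bonded to C3 on the left and to C8 on the right, so C2-C3 breaks and C2-C8 forms. The methyl group stays on C3, and the acetyl group stays on C6. Around the ring, C3-C4 and C5-C6 each rise to a double bond, while C8-C5 and C6-C4 each drop to a single bond. The step drawn here, read from left to right, is a [1,5]-sigmatropic shift of an acyl group around a cyclopentadiene ring.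

What does this shift cost, and where does the product lie against the reactant? The saddle point and the minima on both sides were optimised at B3LYP-D3(BJ)/def2-SVP, and each further level here is a single point on those geometries. The level is B3LYP-D3(BJ)/def2-SVP in the gas phase and the energies are given in electronic energy, unless something else is named; a barrier is counted from the reactant at its lowest located minimum. For the climb, the calculation gives a 28.9 kcal/mol barrier in electronic energy above the reactant at its lowest located minimum at B3LYP-D3(BJ)/def2-SVP in the gas phase. The step as a whole comes with a -4.1 kcal/mol reaction energy in electronic energy between the reactant and the product, each at its lowest located minimum at B3LYP-D3(BJ)/def2-SVP in the gas phase.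

What does PBE0-D3(BJ)/def2-TZVP give on the same structures? The saddle point stands at a 28.2 kcal/mol barrier in electronic energy above the reactant at its lowest located minimum at PBE0-D3(BJ)/def2-TZVP//B3LYP-D3(BJ)/def2-SVP in the gas phase. For the two minima there is a -4.1 kcal/mol reaction energy in electronic energy between the reactant and the product, each at its lowest located minimum at PBE0-D3(BJ)/def2-TZVP//B3LYP-D3(BJ)/def2-SVP in the gas phase. In electronic energy in the gas phase, the change from B3LYP-D3(BJ)/def2-SVP to PBE0-D3(BJ)/def2-TZVP//B3LYP-D3(BJ)/def2-SVP moves the barrier, counted from the reactant at its lowest located minimum, by 0.7 kcal/mol, which counts as about the same.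

Which numbers come from ωB97M-V/def2-TZVP, which keeps the basis set of the previous level and names another functional? On those geometries the calculation yields a 31.7 kcal/mol barrier in electronic energy above the reactant at its lowest located minimum at ωB97M-V/def2-TZVP//B3LYP-D3(BJ)/def2-SVP in the gas phase. Between the two minima it yields a -2.8 kcal/mol reaction energy in electronic energy between the reactant and the product, each at its lowest located minimum at ωB97M-V/def2-TZVP//B3LYP-D3(BJ)/def2-SVP in the gas phase. In electronic energy in the gas phase, the change from B3LYP-D3(BJ)/def2-SVP to ωB97M-V/def2-TZVP//B3LYP-D3(BJ)/def2-SVP raises the barrier, counted from the reactant at its lowest located minimum, by 2.8 kcal/mol.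

And ωB97X-D/6-311+G(d,p), where functional and basis set both carry new names? On these structures the saddle point comes out with a 31.7 kcal/mol barrier in electronic energy above the reactant at its lowest located minimum at ωB97X-D/6-311+G(d,p)//B3LYP-D3(BJ)/def2-SVP in the gas phase. The step as a whole has a -3.1 kcal/mol reaction energy in electronic energy between the reactant and the product, each at its lowest located minimum at ωB97X-D/6-311+G(d,p)//B3LYP-D3(BJ)/def2-SVP in the gas phase. In electronic energy in the gas phase, the change from B3LYP-D3(BJ)/def2-SVP to ωB97X-D/6-311+G(d,p)//B3LYP-D3(BJ)/def2-SVP raises the barrier, counted from the reactant at its lowest located minimum, by 2.8 kcal/mol.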